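Look at the two molecules before you think of any energy. The diene is `CO[C:4]([CH:2]=[CH2:9])=[CH2:8]`: a methoxy group sits on C4, C4 carries the methylene end C8, and C2 next to it carries the other methylene end, C9. Its partner is `O=C[C:5](Br)=[CH2:3]`: C5 bears both a bromine atom and the aldehyde group, while C3 is a plain methylene end. What has to happen to reach `CO[C:4]1=[CH:2][CH2:9][CH2:3][C@@:5](Br)(C=O)[CH2:8]1`? Two new bonds are needed. C9-C3 forms between the two unsubstituted ends, and C8-C5 forms at the carbon that holds bromine and the aldehyde group. Within the diene, C9-C2 drops to a single bond and C4-C8 drops to a single bond, while C2-C4 rises to a double bond. In the partner, C3-C5 drops to a single bond. The product as drawn is a cyclohexene, with the methoxy group still on the double bond and C5 now a stereocentre with four different neighbours.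

At the saddle point the reacting atoms form a ring of six atoms, the diene is s-cis and the approach is exo. That structure, and the minima on both sides of it, were optimised at B3LYP-D3(BJ)/def2-SVP in the gas phase; every other level you will hear from me is a single point on those structures.

Now you need an energy, and with it a convention: what follows is electronic energy at B3LYP-D3(BJ)/def2-SVP in the gas phase wherever nothing else is named, with each barrier counted from the separated molecules. How high is the saddle point at the geometry's own level? The calculation finds a barrier of 9.7 kcal/mol in electronic energy above the separated molecules at B3LYP-D3(BJ)/def2-SVP in the gas phase. And what lies on the far side? The cyclohexene comes with a reaction energy in electronic energy between the separate, relaxed molecules of the two sides at B3LYP-D3(BJ)/def2-SVP in the gas phase that comes to -49.1 kcal/mol.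

A barrier always belongs to a level, so ask the next question. What does the same saddle point give when only the basis set is exchanged? Here you get a barrier of 13.5 kcal/mol in electronic energy above the separated molecules at B3LYP-D3(BJ)/def2-TZVP//B3LYP-D3(BJ)/def2-SVP in the gas phase. Against the starting value, going from B3LYP-D3(BJ)/def2-SVP to B3LYP-D3(BJ)/def2-TZVP//B3LYP-D3(BJ)/def2-SVP, in electronic energy in the gas phase, raises the barrier, counted from the separated molecules, by 3.8 kcal/mol.

What if you keep the first basis set and exchange the functional? The single points yield a barrier of 14.4 kcal/mol in electronic energy above the separated molecules at ωB97X-D/def2-SVP//B3LYP-D3(BJ)/def2-SVP in the gas phase. In this case going from B3LYP-D3(BJ)/def2-SVP to ωB97X-D/def2-SVP//B3LYP-D3(BJ)/def2-SVP, in electronic energy in the gas phase, raises the barrier, counted from the separated molecules, by 4.6 kcal/mol.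

One combination is left, with both parts exchanged. Its answer is a barrier of 17.8 kcal/mol in electronic energy above the separated molecules at ωB97X-D/def2-TZVP//B3LYP-D3(BJ)/def2-SVP in the gas phase. Set beside the geometry's own level, going from B3LYP-D3(BJ)/def2-SVP to ωB97X-D/def2-TZVP//B3LYP-D3(BJ)/def2-SVP, in electronic energy in the gas phase, raises the barrier, counted from the separated molecules, by 8.1 kcal/mol.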